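`Brc1ccc([S@:5]([S:1][CH3:9])=[O:4])cc1`

Bonds to track: H9-O4, H9-C9 and S1-S5, all in `Brc1ccc([S@:5]([S:1][CH3:9])=[O:4])cc1>>[CH2:9]=[S:1].Brc1ccc([S:5][OH:4])cc1`.

As drawn, from left to right, this step is a syn elimination of a thiosulfinate over five centres, giving a thiocarbonyl compound and a sulfenic acid.

Left side, one molecule: `[CH3:9][S:1][S@:5](=[O:4])c1ccc(Br)cc1`, the thiosulfinate. S5 has three partners as drawn: the para-bromophenyl ring, O4 on a double bond, and S1. Its configuration is drawn too, so S5 is a stereocentre. S1 has two neighbours, S5 and the methyl carbon C9, and H9 is one of the three hydrogens on C9.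

Right side, two separate molecules. One is `[CH2:9]=[S:1]`, thioformaldehyde: C9 with its two remaining hydrogens, doubly bonded to S1. The other is `[OH:4][S:5]c1ccc(Br)cc1`, the sulfenic acid: S5 has the aryl ring and O4 as its two partners, O4 is singly bonded to S5, and O4 bears the former H9. The drawing of this molecule has no stereocentre.

New on the product side: H9-O4. Gone from it: H9-C9 and S1-S5. H9 passes from C9 to O4, and the two sulfur atoms end up in different molecules. C9-S1 rises to a double bond.

All energies are electronic energies in the gas phase; only the level of the energy changes: the geometries are those of B3LYP-D3(BJ)/def2-SVP; reaction energies are differences between the separate, relaxed molecules of the two sides.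

From B3LYP-D3(BJ)/def2-SVP to B3LYP-D3(BJ)/def2-TZVP this step's reaction energy goes from 20.7 kcal/mol to 29.0 kcal/mol; the shift is +8.3 kcal/mol.

For this class (83 counted steps), the shift has its median at +7.1 kcal/mol; +5.6 kcal/mol to +8.2 kcal/mol holds eight of ten; this step, one of those counted, lies over that span.

Given a further step of the class, add 7.1 kcal/mol to the value at B3LYP-D3(BJ)/def2-SVP, and the result estimates its reaction energy at B3LYP-D3(BJ)/def2-TZVP; the margin is 1.5 kcal/mol, as far as that span reaches from the median; such a margin covers the move from one level to the other and says nothing of the error left at the second.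

On this step: 20.7 kcal/mol plus 7.1 kcal/mol gives 27.8 kcal/mol, against 29.0 kcal/mol at B3LYP-D3(BJ)/def2-TZVP, a gap of 1.2 kcal/mol, inside the margin; since the margin is the span's longer side, a step beyond the end nearer the median can still lie inside it.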